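At the reactant end of the path two separate molecules lie side by side: `CC(C)[C:3]#[N+:2][O-:9]` and `COC[CH:4]=[CH2:6]`. In the first, an isopropyl group sits on C3, C3 is drawn with a triple bond to N2, and N2 carries a formal positive charge next to the formal negative charge on O9. In the second, the alkene runs from the terminal methylene carbon C6 to C4, and C4 bears the methoxymethyl group. The product is `COC[C@H:4]1[O:9][N:2]=[C:3](C(C)C)[CH2:6]1`, a five-membered heterocycle in which the atoms run O9, N2, C3, C6, C4 and back to O9.

Comparing the drawings gives the list of changes. C3-C6 forms, and O9-C4 forms, so two new bonds close the ring. C3-N2 drops to a double bond, and C6-C4 drops to a single bond. C4 becomes a stereocentre that holds the methoxymethyl group and the ring oxygen. At the saddle point the reacting atoms make up a ring of five atoms.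

Several things are open. How far apart do the ends of the two partners stand where the stretch of bond change opens, and what is the energy there? Where in that stretch does the transition state lie, and how high is it? Do the bonds change in one stage or in several? What do the two new bonds look like at the product end?

Two conventions come before any number. For the energies, the level is B3LYP-D3(BJ)/def2-SVP in the gas phase and the energies are given in electronic energy, unless something else is named; a barrier is counted from the complex of the two partners. For the bonds, by bond order is meant the Wiberg bond order in the IAO basis.

The place to look at the start of the stretch is the pair of contacts across the gap, carbon to carbon at one end and oxygen to carbon at the other: at 1% of the stretch of the path in which the bonds change the electronic energy at B3LYP-D3(BJ)/def2-SVP in the gas phase is 7.0 kcal/mol above the complex of the two partners, with C3-C6 at 2.61 Å (bond order 0.05), O9-C4 at 2.64 Å (0.05).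

Next comes the position of the saddle point. In the calculation, the transition state lies at 35% of the stretch of the path in which the bonds change, and judged by how far the bond changes have come, the transition state is early. Its height on the path's own surface is a barrier of 12.8 kcal/mol in electronic energy above the complex of the two partners at B3LYP-D3(BJ)/def2-SVP in the gas phase. A single-point energy on the same geometry yields a barrier of 15.9 kcal/mol in electronic energy above the complex of the two partners at ωB97M-V/def2-TZVP//B3LYP-D3(BJ)/def2-SVP in the gas phase.

Beyond the saddle point the question is how the bond changes are spread over the path. Along the path the bonds change in one stage. For each new bond a midpoint of its change can be located: C3-C6 is half changed at 47% of the stretch of the path in which the bonds change, and O9-C4 is half changed at 57% of that stretch.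

What remains is the product end, where the heterocycle is drawn closed and the two ring bonds to C6 and C4 are the ones to inspect: at 99% of the stretch of the path in which the bonds change the electronic energy at B3LYP-D3(BJ)/def2-SVP in the gas phase is 29.8 kcal/mol below the complex of the two partners, with C3-C6 at 1.55 Å (bond order 0.97), O9-C4 at 1.62 Å (0.84).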